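Let us put two reactions on the whiteboard and look at them side by side. `C[NH:7][CH:6]=[C:5]=N.[CH2:12]=[CH2:10]>>[H]/N=[C:5](/[CH:6]1[CH2:12][CH2:10]1)[NH:7]C` is the first reaction, and `C[C:4](N[O:11][CH:2]=O)=[O:3]>>C[C:4]1([O:3][CH:2]=O)N[O:11]1` is the second reaction. When we carry these barriers from electronic energy all the way to free energy, do they keep their order, and do they keep their distance from each other?

We begin with the first reaction and read its left side. One partner, `C[NH:7][CH:6]=[C:5]=N`, is a chain. A methyl group sits on the nitrogen N7, which also bears a hydrogen. N7 is bonded to C6, C6 bears a hydrogen and is drawn with a double bond to C5, and C5 is drawn with another double bond to an end nitrogen that bears one hydrogen. The other partner, `[CH2:12]=[CH2:10]`, is ethene: two methylene ends, C12 and C10, joined by a double bond.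

What changes here? C6-C10 forms and C6-C12 forms, and C6 now stands in a ring with both ethene carbons. C10-C12 drops to a single bond, and C6-C5 drops to a single bond too. The methylamino group moves: C6-N7 breaks and N7-C5 forms. That is three bonds formed and one broken. The product `[H]/N=[C:5](/[CH:6]1[CH2:12][CH2:10]1)[NH:7]C` is a single molecule. At the end there is a three-membered ring of carbon atoms that was absent at the start. C5 bears that ring through C6, it bears the methylamino nitrogen N7, and it keeps its drawn double bond to the end nitrogen with its hydrogen.

Now the second reaction. Its one starting molecule, `C[C:4](N[O:11][CH:2]=O)=[O:3]`, has an acetyl group at one end: a methyl group on C4, and C4 drawn with a double bond to O3. C4 is bonded to a nitrogen that bears a hydrogen, that nitrogen is bonded to O11, and O11 bears a formyl group, the carbon C2 with its hydrogen and its own doubly bonded oxygen. Here C4-O11 forms, C2-O3 forms, C2-O11 breaks, and C4-O3 drops to a single bond. Two bonds form and one breaks. The formyl group leaves O11 and arrives on O3, while O11 binds to C4. At the transition state the reacting atoms form a ring of four atoms, C4, O3, C2 and O11.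

The product `C[C:4]1([O:3][CH:2]=O)N[O:11]1` holds a ring of C4, the nitrogen and O11. It is a three-membered ring, absent at the start. C4 has four single bonds in the drawing: to the methyl group, to the nitrogen, to O11 and to O3, and O3 carries the formyl group as a formate ester.

Where are the two alike, read off the drawings alone? Each ends with a three-membered ring that its starting side lacks. Each moves a group from one atom to another within the chain: the methylamino group in the first reaction, the formyl group in the second reaction. Each has a drawn double bond that ends single. Where do they part? The ring of the first reaction is built of carbon alone, while the ring of the second reaction holds a carbon, a nitrogen and an oxygen. The first reaction has no oxygen anywhere, and the second reaction has three. The first reaction takes ethene up into its product, while the second reaction rearranges the atoms of one molecule. These are several differences at once, and we keep that in mind.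

On the count of molecules and on hydrogen, the first reaction starts from two molecules, the second reaction from one; in neither is a hydrogen among the atoms whose bonds form or break.

Now we need energies. The level is ωB97M-V/def2-TZVP on geometries from B3LYP-D3(BJ)/def2-SVP in the gas phase throughout; the first reaction's barriers are counted from the separated molecules, the second's from the minimum at the reactant end of the path. Temperature 298.15 K; zero-point and thermal terms from the frequencies at B3LYP-D3(BJ)/def2-SVP. For the first reaction, in kcal/mol: 47.3 in electronic energy, 47.5 with zero-point energy, 47.2 as an enthalpy, 57.3 as a free energy (harmonic, 1 atm), 55.9 as a free energy (low modes after Grimme, 1 M). For the second reaction, in kcal/mol: 61.1 in electronic energy, 59.8 with zero-point energy, 59.3 as an enthalpy, 61.0 as a free energy (harmonic, 1 atm), 60.6 as a free energy (low modes after Grimme, 1 M).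

What does zero-point energy do to each barrier? In the calculation, zero-point energy shifts the second reaction's barrier by -1.3 kcal/mol and the first reaction's by +0.2 kcal/mol; 1.5 kcal/mol lies between the two steps, and the lower one is the second reaction's. Which of the steps along the five kinds of energy is the largest in size? We find that the largest single step in size is the same in both reactions, the entropy term: +10.1 kcal/mol in the first, +1.7 kcal/mol in the second. How do the two entropy steps stand side by side? From the computed thermal terms, going from enthalpy to free energy (harmonic, 1 atm) moves the first reaction's barrier by +10.1 kcal/mol and the second reaction's by +1.7 kcal/mol: the first reaction's step is the higher by 8.4 kcal/mol. The fifth kind of energy also changes the standard state. Moving the standard state from 1 atm to 1 M lowers the free-energy barrier by 1.9 kcal/mol at 298.15 K (RT ln 24.46) where two molecules become one saddle point, as in the first reaction, and leaves it as it is where one species goes in, as in the second reaction. Back to the question we opened with. The calculation finds that in electronic energy the second reaction's barrier is the higher by 13.8 kcal/mol, in free energy (low modes after Grimme, 1 M) by 4.7 kcal/mol: the gap has shrunk by 9.1 kcal/mol. And among other pairs of this kind? As in 100 of 100 pairs of this kind, the reaction from two molecules has the higher step from enthalpy to free energy. Two molecules that move and turn freely become one structure at the saddle point; motions of whole molecules become vibrations, entropy is lost, and at 298.15 K that loss raises the free-energy barrier.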